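In `CS[C:10]1=[C:6](C)[C@H:7]2[O:4][C:5](=O)[C@:3]1(Cl)[CH:8]=[CH:9]2>>O=[C:5]=[O:4].CS[c:10]1[c:3](Cl)[cH:8][cH:9][cH:7][c:6]1C` the bonds to be broken are C3-C5 and C7-O4, and the drawing marks no new bond between atoms that stood apart. The bicyclic reactant gives two molecules, carbon dioxide and a substituted benzene. As drawn, from left to right, this step is a retro-Diels-Alder loss of carbon dioxide from the bicyclic adduct of a 2-pyrone and an alkyne.

Read atom by atom, the adduct has C3 and C7 as its two bridgeheads, with three bridges running between them. One bridge is the lactone unit: C5, which carries the carbonyl oxygen and is bonded to C3, and the ring oxygen O4, which is bonded to C7. Another bridge is the pair C10 and C6, joined by a double bond, with C10 bonded to C3 and C6 bonded to C7. The remaining bridge is the pair C8 and C9, also joined by a double bond, with C8 bonded to C3 and C9 bonded to C7. Any two of the bridges, with the bridgeheads, make up a six-membered ring.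

The substituents differ from atom to atom. C3 carries a chlorine atom, and C7 carries a hydrogen atom. C10, next to C3, carries the methylsulfanyl group, and C6, next to C7, carries a methyl group. C8 and C9 each carry a hydrogen atom. C3-C5 is therefore a carbon-carbon bond at the chlorine-bearing bridgehead, and C7-O4 is a carbon-oxygen bond at the bridgehead with the hydrogen atom.

Both bonds go in the same step. The lactone unit leaves as carbon dioxide, and O4-C5 rises to a double bond. The six carbons C3, C8, C9, C7, C6 and C10 remain as the benzene ring of the second product. In that ring C3-C8, C3-C10, C9-C7 and C7-C6, single in the adduct, gain double-bond character, while C8-C9 and C10-C6, double in the adduct, become ring bonds of the same kind. The substituents keep their carbons, and the methylsulfanyl group on C10 stands between the chlorine atom on C3 and the methyl group on C6.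

Energies are electronic, at B3LYP-D3(BJ)/def2-SVP in the gas phase, counted from the minimum at the reactant end of the path; how far a bond has come means the share made of its change in Wiberg bond order between the path's two ends. 15.3 kcal/mol up to the saddle point, -53.3 kcal/mol from end to end of the path. The saddle point has C3-C5 at 1.82 Å (bond order 0.58) and C7-O4 at 1.89 Å (bond order 0.46). On the mean the two breaking bonds have come 41% of their way at the saddle point; the 372 steps of its class computed alike show a median of 39%, eight of ten between 36% and 41%: this step lies at the upper edge of that span, within a point of its end. Up to a reaction energy of -53.4 kcal/mol, their median, these steps make up the more downhill half, with saddle points at a median of 39%; the other half at 39%: within a point of each other: in this class the two halves do not part; this step is of the less downhill half. Beside two other classes computed alike, from the most downhill on, each with its median reaction energy and the median of how far the bonds have come at its saddle points: this step's own class, 372 steps: -53.4 kcal/mol, 39%; 66 steps of the kind a 1,3-dipolar cycloaddition of a nitrile sulfide to a carbonyl group: -23.5 kcal/mol, 32%; 709 steps of the kind an electrocyclic ring opening of a cyclobutenone to a vinylketene: -1.0 kcal/mol, 59%. In 0 of every 100 steps of this step's class the bond that stands in C3-C5's place is further along at the saddle point than the one in C7-O4's, in 83 the other way round; in 17 the two are level or no call can be made; for this step no call can be made. On a next step of this step's class allow for 3 points to either side of the class's median: eight of ten or more of its steps lie within that. At the more reliable ωB97M-V/def2-TZVP the median reaction energy for the 1,3-dipolar cycloaddition of a nitrile sulfide to a carbonyl group would be about -36 kcal/mol in place of -23.5 kcal/mol.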